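`c1ccc(O[C:5](/[CH:6]=[CH:1]\[CH:2]=[CH2:3])=[CH2:8])cc1>>c1ccc(O[C:5]2=[CH:6][CH:1]=[CH:2][CH2:3][CH2:8]2)cc1`

`Brc1ccc([C:5](/[CH:6]=[CH:1]\[CH:2]=[CH2:3])=[CH2:8])cc1>>Brc1ccc([C:5]2=[CH:6][CH:1]=[CH:2][CH2:3][CH2:8]2)cc1`

Read from left to right, both reactions drawn here are of one class: each is a 6 pi electrocyclic ring closure.

Same core in both: an open-chain triene, six carbons in a row running C8, C5, C6, C1, C2, C3, with double bonds drawn at C5-C8, C1-C6 and C3-C2. Both ends of the chain are methylene groups. The ends join: C3-C8 forms, and that is the one new bond. No bond breaks. The remaining changes are within the chain: C5-C8 drops to a single bond, C1-C6 drops to a single bond, C3-C2 drops to a single bond, C6-C5 rises to a double bond, and C2-C1 rises to a double bond.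

The one thing changed is the group on C5. In the phenoxy member, an oxygen links C5 to an unsubstituted benzene ring. In the 4-bromophenyl member, C5 is bonded directly to a benzene ring that carries bromine opposite that link. C5 forms no new bond itself, but it stands next to C8, one of the two atoms that do.

Each product is a cyclohexadiene with one ring of six carbons. In both, C3 and C8 are methylene carbons bonded to each other, and the group stays on C5.

The kind of energy and the medium stay the same throughout: electronic energy, in the gas phase; gaps of 1.0 kcal/mol or less are left uncalled; the zero of both barriers is the reactant at its lowest located minimum; both levels use one set of geometries, optimised at B3LYP-D3(BJ)/def2-SVP.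

The phenoxy member's barrier stands at 29.5 kcal/mol and the 4-bromophenyl member's at 26.7 kcal/mol at M06-2X/def2-TZVP; the gap is 2.8 kcal/mol, and the lower barrier is the 4-bromophenyl member's.

At ωB97M-V/def2-TZVP the barrier is 29.3 kcal/mol for the phenoxy member and 27.0 kcal/mol for the 4-bromophenyl member; the gap is 2.3 kcal/mol, and the lower barrier is the 4-bromophenyl member's.

The barriers move by -0.2 kcal/mol for the phenoxy member and by +0.3 kcal/mol for the 4-bromophenyl member between M06-2X/def2-TZVP and ωB97M-V/def2-TZVP; taken as the 4-bromophenyl member's barrier less the phenoxy member's, the gap is -2.8 kcal/mol at M06-2X/def2-TZVP and -2.3 kcal/mol at ωB97M-V/def2-TZVP, a move of 0.5 kcal/mol.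

Over 108 counted pairs, made of 88 reactions of this class, by size, the median move is 0.2 kcal/mol for a barrier and 0.3 kcal/mol for a gap, and eight gaps of ten move by 0.4 kcal/mol or less; where the gap is called at M06-2X/def2-TZVP, in 64 pairs, the order holds at ωB97M-V/def2-TZVP in 50, turns in none and is too close to call in 14; this pair is one of those counted.

Should a further pair of this class come up, the gap at ωB97M-V/def2-TZVP is usually found within 0.4 kcal/mol of the gap at M06-2X/def2-TZVP; a barrier by itself moves by 0.2 kcal/mol in the median, no further than a gap (0.3 kcal/mol); none of these numbers says how accurate either level is.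

Worked on this pair: a move of 0.5 kcal/mol, beyond the allowance of 0.4 kcal/mol; and the order stands: the lower barrier is the 4-bromophenyl member's at M06-2X/def2-TZVP and at ωB97M-V/def2-TZVP.

How often such an estimate holds was counted on some computed cases of the class; for further cases it may hold less often.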